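Let us draw the ring of reacting atoms, and with it the whole step: `N#C/[CH:1]=[CH:6]/[CH:9]=[CH2:4].C[C:2]#[C:7]C=O>>C[C:2]1=[C:7](C=O)[CH2:4][CH:9]=[CH:6][C@@H:1]1C#N`. At the saddle point the reacting atoms form a ring of six, with C1, C6, C9 and C4 from `C=C/C=C/C#N` and C7 and C2 from `CC#CC=O`.

We read the structures around that ring. C1 carries the cyano group, and C4 is the methylene end of the chain. In the other molecule, C2 carries the methyl group and C7 carries the aldehyde group. Two bonds form, C4-C7 and C1-C2. C4-C9 drops to a single bond, and C6-C1 drops to a single bond. C9-C6 rises to a double bond. C7-C2 is drawn as a triple bond on the left and as a double bond on the right.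

The step drawn here, read from left to right, is a Diels-Alder reaction with an alkyne as the dienophile. Turning an acyl group about its bond to the alkyne carbon can give more than one saddle point, and only one of them is given here, so its barrier is not shown to be the lowest; a check of eight reactions of amide, aldehyde, trifluoromethyl ketone and diester alkynes (b3lyp-d3bj with def2-svp, up to five starts each) found two to four, the two lowest about the same in height on six, close on two.

The structures on our board, the saddle point and the minima on both sides, were optimised at B3LYP-D3(BJ)/def2-SVP in the gas phase. Every other level we write up is a single point on those geometries. So what do we want to know? How high is the barrier at the geometry's own level, and what is the reaction energy there? What does each further level give for these two quantities, and how big is each shift in the barrier?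

What follows is electronic energy at B3LYP-D3(BJ)/def2-SVP in the gas phase, with each barrier counted from the separated molecules, wherever nothing else is named. For this step we write a barrier of 13.6 kcal/mol in electronic energy above the separated molecules at B3LYP-D3(BJ)/def2-SVP in the gas phase at the top of the board. Beside it goes a reaction energy that comes to -59.9 kcal/mol in electronic energy between the separate, relaxed molecules of the two sides at B3LYP-D3(BJ)/def2-SVP in the gas phase.

Now we go on down the board, line by line.

The next line holds a barrier of 22.5 kcal/mol in electronic energy above the separated molecules at B3LYP/6-31G(d)//B3LYP-D3(BJ)/def2-SVP in the gas phase. That line also carries a reaction energy that comes to -50.4 kcal/mol in electronic energy between the separate, relaxed molecules of the two sides at B3LYP/6-31G(d)//B3LYP-D3(BJ)/def2-SVP in the gas phase. With B3LYP-D3(BJ)/def2-SVP as the reference, B3LYP/6-31G(d)//B3LYP-D3(BJ)/def2-SVP gives a barrier, counted from the separated molecules, that is 8.9 kcal/mol higher, in electronic energy in the gas phase.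

Then we write up a barrier of 15.1 kcal/mol in electronic energy above the separated molecules at PBE0-D3(BJ)/def2-TZVP//B3LYP-D3(BJ)/def2-SVP in the gas phase. Its partner on the line is a reaction energy that comes to -63.7 kcal/mol in electronic energy between the separate, relaxed molecules of the two sides at PBE0-D3(BJ)/def2-TZVP//B3LYP-D3(BJ)/def2-SVP in the gas phase. With B3LYP-D3(BJ)/def2-SVP as the reference, PBE0-D3(BJ)/def2-TZVP//B3LYP-D3(BJ)/def2-SVP gives a barrier, counted from the separated molecules, that is 1.5 kcal/mol higher, in electronic energy in the gas phase.

The remaining two lines belong to a pair of levels whose names start alike, and we take them one at a time. On the first of them stands a barrier of 20.4 kcal/mol in electronic energy above the separated molecules at ωB97X-D/6-311+G(d,p)//B3LYP-D3(BJ)/def2-SVP in the gas phase. Next to it we put a reaction energy that comes to -60.6 kcal/mol in electronic energy between the separate, relaxed molecules of the two sides at ωB97X-D/6-311+G(d,p)//B3LYP-D3(BJ)/def2-SVP in the gas phase. With B3LYP-D3(BJ)/def2-SVP as the reference, ωB97X-D/6-311+G(d,p)//B3LYP-D3(BJ)/def2-SVP gives a barrier, counted from the separated molecules, that is 6.8 kcal/mol higher, in electronic energy in the gas phase.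

The final line opens with a barrier of 20.4 kcal/mol in electronic energy above the separated molecules at ωB97M-V/def2-TZVP//B3LYP-D3(BJ)/def2-SVP in the gas phase. It continues with a reaction energy that comes to -60.3 kcal/mol in electronic energy between the separate, relaxed molecules of the two sides at ωB97M-V/def2-TZVP//B3LYP-D3(BJ)/def2-SVP in the gas phase. With B3LYP-D3(BJ)/def2-SVP as the reference, ωB97M-V/def2-TZVP//B3LYP-D3(BJ)/def2-SVP gives a barrier, counted from the separated molecules, that is 6.8 kcal/mol higher, in electronic energy in the gas phase.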